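An amino group sits on a reacting carbon in each of the two molecules of `C=[CH:9][NH2:6].N/[CH:3]=[CH:8]\O>>C=[C:9]=[NH:6].N[CH2:3][CH2:8]O`, and the second molecule also carries a hydroxyl group on the neighbouring reacting carbon. In this step, as in every member of its class, two carbon-hydrogen bonds form, a carbon-hydrogen bond breaks, a hydrogen-nitrogen bond breaks, a carbon-nitrogen single bond becomes a double bond and a carbon-carbon double bond becomes a single bond; the members are steps that start from two molecules, all from a public data set and recomputed here. Membership goes by the changing bonds and by which of them share an atom, not by what else the molecules bear; the largest member has 10 non-hydrogen atoms. The vinyl amine `C=[CH:9][NH2:6]` has C9 bonded to H9, to the nitrogen N6 and, by a double bond, to a methylene end; N6 bears H6 and one further hydrogen. The enol `N/[CH:3]=[CH:8]\O` has a double bond between C8 and C3, with the hydroxyl group on C8, the amino group on C3 and one hydrogen on each of these carbons. In the step, C9-H9 breaks and C8-H9 forms, while N6-H6 breaks and C3-H6 forms. C8-C3 drops to a single bond and N6-C9 rises to a double bond. At the saddle point the reacting atoms C9, H9, C8, C3, H6 and N6 form a ring of six atoms. In the product `C=[C:9]=[NH:6]`, C9 bears no hydrogen and has double bonds to the methylene carbon and to N6, which now bears one hydrogen; in the product `N[CH2:3][CH2:8]O`, C8 and C3 each bear two hydrogens. Measured from the separated molecules, the two barriers share one level, B3LYP-D3(BJ)/def2-SVP in the gas phase, which also gave geometries and harmonic frequencies; in this class two molecules meet at the saddle point. To the electronic barrier is added the change in zero-point energy, the energy that a molecule's vibrations keep even at absolute zero. A correction of -3.6 kcal/mol leads from this step's barrier of 54.6 kcal/mol in electronic energy to 51.0 kcal/mol with zero-point energy. -3.2 kcal/mol is the median correction over 51 of the class's steps, and -3.7 kcal/mol to -2.8 kcal/mol holds four in five of them; the step told here lies inside that range. Taking 3.2 kcal/mol off the electronic barrier of each of these steps gave the one with zero-point energy to within 0.5 kcal/mol in at least four cases in five: the margin to keep. On this step the rule predicts 51.4 kcal/mol, the calculation finds 51.0 kcal/mol, 0.4 kcal/mol away, inside the margin. With the geometries unchanged, a better level, ωB97M-V/def2-TZVP, gives this step an electronic barrier of 63.7 kcal/mol.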